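`COC(=O)CC[C:5](=[O:3])[CH2:4][SiH3:2]>>COC(=O)CC[C:5]([O:3][SiH3:2])=[CH2:4]`

`c1cc(C[C:5](=[O:3])[CH2:4][SiH3:2])ccn1>>c1cc(C[C:5]([O:3][SiH3:2])=[CH2:4])ccn1`

One class holds both reactions shown: taken from left to right as drawn, either one is a 1,3-shift of a silyl group from carbon to oxygen.

The (methoxycarbonyl)methyl member and the 4-pyridyl member share one reacting core of four labelled atoms: the silicon Si2, the oxygen O3, and the carbons C4 and C5. On the left-hand side each member is a ketone: C5 carries a double bond to O3 and a single bond to C4, and C4 is a methylene carbon bonded to the silyl group through Si2. On the right-hand side each member is a silyl enol ether, with C4 as a terminal methylene and the silyl group bonded to O3. The Si2-O3 bond is new on the right-hand side, and the Si2-C4 bond is gone. C4-C5 rises to a double bond, and C5-O3 drops to a single bond.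

The one changed group is the one that gives each member its name. In the (methoxycarbonyl)methyl member it is a methylene carbon bearing a methyl ester; in the 4-pyridyl member it is a six-membered pyridine ring, attached through the ring carbon opposite its nitrogen. On both sides of each reaction this group stands further off from the atoms whose bonds change: one methylene carbon lies between it and C5.

Neither the level nor the medium changes: each number is a reaction energy at B3LYP-D3(BJ)/def2-SVP in the gas phase; which member has the lower, that is the more negative, reaction energy is said only for differences above 1.0 kcal/mol; a reaction energy is, for both members, the difference between the reactant and the product, each at its lowest located minimum, left-hand side subtracted from right-hand side; structures are not part of the comparison: reactants and products are those of B3LYP-D3(BJ)/def2-SVP, and so are the harmonic frequencies; in the zero-point-corrected energy each molecule's electronic energy is raised by the zero-point energy of its harmonic vibrations. The (methoxycarbonyl)methyl member's reaction energy in electronic energy amounts to -3.9 kcal/mol, the 4-pyridyl member's to -4.8 kcal/mol: too close to call, the difference being 0.9 kcal/mol. The reaction energies in the zero-point-corrected energy are -3.1 kcal/mol (the (methoxycarbonyl)methyl member) and -4.6 kcal/mol (the 4-pyridyl member): a difference of 1.5 kcal/mol, and the 4-pyridyl member lies lower. The difference, the 4-pyridyl member's reaction energy less the (methoxycarbonyl)methyl member's, is itself a reaction energy: that of a formal exchange, the 4-pyridyl member's reaction run forwards and the (methoxycarbonyl)methyl member's run backwards. The shifts from electronic energy to the zero-point-corrected energy are +0.8 kcal/mol (the (methoxycarbonyl)methyl member) and +0.2 kcal/mol (the 4-pyridyl member): the difference goes from -0.9 kcal/mol to -1.5 kcal/mol, a change of 0.6 kcal/mol. In this class, where 196 pairs of 185 reactions are counted, by size, reaction energies shift by 0.2 kcal/mol in the median and differences change by 0.2 kcal/mol; eight in ten differences change by no more than 0.4 kcal/mol; of 145 pairs with a lower member in electronic energy, that member is still the lower in the zero-point-corrected energy in 143, the other one in none, and the call is too close in 2; this pair was itself counted. Looking ahead to the next pair of this class, take the difference in the zero-point-corrected energy to be its value in electronic energy: within 0.4 kcal/mol of that value eight times out of ten; the lower member stays the lower in 143 of 145 pairs that can be ranked; here the difference is no steadier than a single reaction energy, whose median shift is 0.2 kcal/mol against 0.2 kcal/mol; whether the harmonic treatment is right in itself, these counts do not say. In this pair the difference changes by 0.6 kcal/mol, outside the rule's 0.4 kcal/mol; no ranking can be given in electronic energy; in the zero-point-corrected energy the 4-pyridyl member is the lower.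

How often such an estimate holds was counted on some computed cases of the class; for further cases it may hold less often.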